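Start with what the drawings show. The first molecule, `Cl[C:7]#[N+:6][O-:1]`, is a chain of three reacting atoms: O1 carries the negative formal charge, N6 the positive one, and C7 bears a chlorine. The second, `CO[C:2]1=[CH:3]CCCC1=O`, is a six-membered ring ketone with a double bond between C2 and C3. C2 carries a methoxy group and sits next to the ketone carbon; C3 carries a hydrogen and is joined to a methylene group of the ring.

In the product `CO[C@@:2]12C(=O)CCC[C@@H:3]1[C:7](Cl)=[N:6][O:1]2` two new bonds stand: C7-C3 forms and O1-C2 forms. C3-C2 drops to a single bond, and the triple bond C7-N6 drops to a double bond. The reacting atoms form a ring of five atoms at the transition state. The product holds a new ring, made of O1, C2, C3, C7 and N6, which shares C2 and C3 with the carbon ring of the ketone.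

How high is the climb to that saddle point? And what does a chemist mean by the barrier, when one and the same saddle point can be quoted in several kinds of energy?

A convention comes before any number: unless something else is named, an energy here is an electronic energy at ωB97M-V/def2-TZVP on geometries from B3LYP-D3(BJ)/def2-SVP in the gas phase, and a barrier is counted from the separated molecules. On that footing the calculation finds a barrier of 7.9 kcal/mol in electronic energy above the separated molecules at ωB97M-V/def2-TZVP//B3LYP-D3(BJ)/def2-SVP in the gas phase.

What does the vibrational bookkeeping do to it? For the zero-point energy, going from electronic energy to electronic energy with zero-point energy at B3LYP-D3(BJ)/def2-SVP in the gas phase moves the barrier, counted from the separated molecules, by 0.6 kcal/mol, which counts as about the same. For the next kind, going from electronic energy to enthalpy at B3LYP-D3(BJ)/def2-SVP in the gas phase moves the barrier, counted from the separated molecules, by 0.1 kcal/mol, which counts as about the same.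

The free energy of activation is the difference in free energy between the transition state and the starting molecules, and it is the quantity that enters the rate expression.

Going from electronic energy to free energy (harmonic, 1 atm) at B3LYP-D3(BJ)/def2-SVP in the gas phase raises the barrier, counted from the separated molecules, by 14.0 kcal/mol. The result of that harmonic treatment is a barrier of 21.9 kcal/mol in free energy (harmonic, 1 atm) above the separated molecules at ωB97M-V/def2-TZVP//B3LYP-D3(BJ)/def2-SVP in the gas phase.

How are the soft vibrations handled? With the other treatment of them the computed value is a barrier of 21.1 kcal/mol in free energy (low modes after Grimme, 1 atm) above the separated molecules at ωB97M-V/def2-TZVP//B3LYP-D3(BJ)/def2-SVP in the gas phase.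

Which standard state is meant? Kept harmonic and moved to the other standard state, the saddle point shows a barrier of 20.0 kcal/mol in free energy (harmonic, 1 M) above the separated molecules at ωB97M-V/def2-TZVP//B3LYP-D3(BJ)/def2-SVP in the gas phase. With both changes applied, the same saddle point comes out with a barrier of 19.2 kcal/mol in free energy (low modes after Grimme, 1 M) above the separated molecules at ωB97M-V/def2-TZVP//B3LYP-D3(BJ)/def2-SVP in the gas phase.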